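In `COC(=O)[C:7]#[N+:2][S-:9].FC(F)(F)Oc1ccc([C:4]#[N:3])cc1>>COC(=O)[c:7]1[n:2][s:9][c:4](-c2ccc(OC(F)(F)F)cc2)[n:3]1`, the carbonyl carbon of a methyl ester group is bonded directly to C7, and a benzene ring is bonded directly to C4. The step drawn here, read from left to right, is a 1,3-dipolar cycloaddition of a nitrile sulfide to a cyano group.

What is each molecule? The first is a chain of three reacting atoms, C7, N2 and S9. C7 is triple-bonded to N2, and N2 is singly bonded to S9; N2 carries a formal positive charge and S9 a formal negative charge. The second is a benzene ring with two groups opposite each other: the cyano group, in which C4 is triple-bonded to N3, and a trifluoromethoxy group, bonded to the ring through its oxygen.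

Which bonds are new? Two bonds form, both between the two molecules. C7-N3 joins the carbon that bears the ester group to the cyano nitrogen, and S9-C4 joins the sulfur to the cyano carbon.

What does the product look like? It is uncharged as drawn, and its new ring is five-membered, with one sulfur, two nitrogens and two carbons. C7-N2 and N3-C4, triple bonds in the reactants, are ring bonds here. C7 now bears the ester group and stands between N2 and N3; C4 bears the benzene ring and stands between N3 and S9.

Gas phase, electronic energies, barriers from the separated molecules; the geometries come from B3LYP-D3(BJ)/def2-SVP. This step's barrier reads 4.6 kcal/mol at B3LYP-D3(BJ)/def2-SVP and 8.4 kcal/mol at ωB97M-V/def2-TZVP, a move by +3.8 kcal/mol. Computed alike, 38 steps of its class show a median move of +3.6 kcal/mol; between +2.7 kcal/mol and +4.2 kcal/mol fall eight of ten moves: this step lies inside that span. The ωB97M-V/def2-TZVP barrier of a next step computed alike is estimated from its B3LYP-D3(BJ)/def2-SVP barrier by adding the class's median, and 0.9 kcal/mol is the allowance: the sum lay that near in eight of ten or more of the steps counted. With no median added, this step's two barriers, 4.6 kcal/mol and 8.4 kcal/mol, are 3.8 kcal/mol apart; adding the median gives 8.2 kcal/mol and leaves 0.2 kcal/mol: within the allowance. This step is not among the 38 steps counted.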